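`CCC/[C:8](=[C:3](\C)[N-:2][N+:9]#[C:7]C)[CH3:10]`

What has to happen for this nitrile imine to become an azine?

Begin with the bonds: H10-C10 breaks and H10-C7 forms, and those are the two bonds that the drawing marks as made and broken. Here is the whole reaction with its labels: `CCC/[C:8](=[C:3](\C)[N-:2][N+:9]#[C:7]C)[CH3:10]>>CCC[C:8](/[C:3](C)=[N:2]\[N:9]=[CH:7]\C)=[CH2:10]`. Read the left side atom by atom. C10 is the carbon of a methyl group on C8, and a propyl chain stands on C8 as well. C8 is double-bonded to C3, which carries another methyl group and N2. N2 has the formal negative charge and is joined to N9, which has the formal positive charge. N9 is triple-bonded to C7, and C7 carries a methyl group of its own.

Now the right side. Both formal charges are gone, and the former H10 is bonded to C7. C10 is a methylene end: C10-C8 rises to a double bond, C8-C3 drops to a single bond, and C3-N2 rises to a double bond. N9-C7 is drawn double there, where the left side has it triple.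

As drawn, from left to right, this step is a [1,6] shift of hydrogen from a methyl group, cis to the dipole on the far carbon of the vinyl group, to the nitrile carbon of an N-vinyl nitrile imine, giving an azine. This shift is one of two rival steps of this nitrile imine, and this calculation does not show it to beat the other, ring closure to a 4H-pyrazole.

Let us walk along the path, with two conventions to settle at the outset. For the energies, here the level is B3LYP-D3(BJ)/def2-SVP in the gas phase, energies are told in electronic energy and a barrier is measured from the minimum at the reactant end of the path, save where something else is named. For the bonds, the charges are IAO charges and the bond orders are of Wiberg's kind, in the IAO basis.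

Take H10 and its two carbons, C10 and C7. Once 1% of the stretch of the path in which the bonds change lies behind, the electronic energy at B3LYP-D3(BJ)/def2-SVP in the gas phase has come to 8.4 kcal/mol above the minimum at the reactant end of the path; H10-C7 measures 2.00 Å (bond order 0.05), H10-C10 measures 1.11 Å (0.90).

Where on the path does the transition state for the passage of H10 lie? The transition state is reached at 49% of the stretch of the path in which the bonds change.

How much of their change in bond order have H10-C10 and H10-C7 made at that point? The two forming and breaking bonds have made 46% of their change in bond order at the transition state, on average: by that measure (under 40% early, over 60% late) it is central; where it lies on the way, in per cent of the stretch, is another measure.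

How high is the climb for H10 to reach that transition state? The calculation gives a barrier that comes to 19.1 kcal/mol above the minimum at the reactant end of the path, in electronic energy at B3LYP-D3(BJ)/def2-SVP in the gas phase. Beside it stands a barrier that comes to 22.3 kcal/mol above the minimum at the reactant end of the path, in electronic energy at ωB97M-V/def2-TZVP//B3LYP-D3(BJ)/def2-SVP in the gas phase.

The path has a single stage.

Stay with H10 and look again at C7 and C10. Once 77% of the stretch of the path in which the bonds change lies behind, the electronic energy at B3LYP-D3(BJ)/def2-SVP in the gas phase has come to 8.3 kcal/mol above the minimum at the reactant end of the path; H10-C7 measures 1.11 Å (bond order 0.82), H10-C10 measures 1.80 Å (0.09).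

At 77% of that stretch the path is not yet at its end: the energy there lies 30.7 kcal/mol above the minimum at the product end of the path. The step carries a -22.4 kcal/mol reaction energy between the minima at the two ends of the path, in electronic energy at B3LYP-D3(BJ)/def2-SVP in the gas phase.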